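`[CH:3]#[N+:1][NH-:7].CCC[C:6]1=[CH:4]CCCC1`

Two bonds have to be made, C3-C4 and N7-C6, and I write the step down at once: `[CH:3]#[N+:1][NH-:7].CCC[C:6]1=[CH:4]CCCC1>>CCC[C@:6]12CCCC[C@H:4]1[CH:3]=[N:1][NH:7]2`. The step drawn here, read from left to right, is a 1,3-dipolar cycloaddition of a nitrile imine to an alkene. Partner A is `[CH:3]#[N+:1][NH-:7]`, which bears N1, C3 and N7, and partner B is `CCC[C:6]1=[CH:4]CCCC1`, which bears C4 and C6.

Now I take the drawing apart. C4-C6 drops to a single bond. C3-N1 is drawn triple on the left and double on the right. N1-N7 is drawn as a single bond on both sides. Next, the groups. Partner B is a six-membered ring with a propyl chain. The chain stands on C6, and C4 carries one hydrogen. C3 and N7 each carry one hydrogen as well. The product has a new five-membered ring that shares an edge with the six-membered one.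

That leaves me with my questions. Which partner hands electrons to which? How long are the new bonds at the top of the path? How far has each one come? How high is the climb, and where does the step end?

I start with electrons and look at the two orbital pairings. The gap from the HOMO of partner A to the LUMO of partner B at B3LYP-D3(BJ)/def2-SVP, 7.1 eV, is larger than the gap from the HOMO of partner B to the LUMO of partner A at B3LYP-D3(BJ)/def2-SVP, 5.6 eV. Before I go on, I fix my terms: the charges are IAO charges and the bond orders are of Wiberg's kind, in the IAO basis, at B3LYP-D3(BJ)/def2-SVP. Now I follow the charge between the partners. Partner B has given up 0.06 e of charge at the transition state, and partner A has taken up 0.06 e of charge at the transition state.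

On to the geometry. The saddle point shows C3-C4 at 2.19 Å and N7-C6 at 2.53 Å at the transition state. I set the finished ring beside it, with a C3-C4 distance of 1.51 Å at the product end of the path and an N7-C6 distance of 1.49 Å.

How far has each new bond come? The bond order of N7-C6 at the transition state, 0.20, is smaller than that of C3-C4, 0.31. In terms of progress, C3-C4 has covered 31% of the way to its product bond order at the transition state, and N7-C6 has covered 21% of the way to its product bond order. And the bonds of the two partners at that point? The calculation has C3-N1 with a bond order of 2.07, C4-C6 with a bond order of 1.58 and N1-N7 with a bond order of 1.46.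

Where between the two ends does this saddle point lie? On average the two forming bonds stand at 26% of their change in bond order. The transition state is early. I also need the shape of the path. The path runs in one stage.

Now the energies, and I pin down their terms. The setting, unless another is named: free energy (low modes after Grimme, 1 M), ωB97X-D/def2-SVP//B3LYP-D3(BJ)/def2-SVP, the gas phase, with a barrier measured from the complex of the two partners. The climb comes out as a barrier of 17.8 kcal/mol above the complex of the two partners, in free energy (low modes after Grimme, 1 M) at ωB97X-D/def2-SVP//B3LYP-D3(BJ)/def2-SVP in the gas phase. Where does the step end? The calculation closes it with a reaction energy of -55.6 kcal/mol between the minima at the two ends of the path, in free energy (low modes after Grimme, 1 M) at ωB97X-D/def2-SVP//B3LYP-D3(BJ)/def2-SVP in the gas phase.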